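`Clc1cc[n:6]cc1.[CH2:3]1[O:8][O:7]1`

A chlorine sits on the ring carbon opposite N6 in the six-membered ring of the pyridine. N6 itself carries no group, and its two ring neighbours are carbons that bear only hydrogen. The other partner is a three-membered ring of C3, O7 and O8. C3 bears two hydrogens, and O7 and O8 are bonded to each other as well as to C3. The reaction as drawn is `Clc1cc[n:6]cc1.[CH2:3]1[O:8][O:7]1>>Clc1cc[n+:6]([O-:8])cc1.[CH2:3]=[O:7]`. The step drawn here, read from left to right, is an oxidation of a pyridine at nitrogen to its N-oxide by a dioxirane.

Which bonds have to change? N6-O8 forms, and O8 parts from both of its ring partners: O8-O7 breaks and O8-C3 breaks. C3 keeps O7, and O7-C3 rises to a double bond. N6 ends with a positive formal charge and O8 with a negative one.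

What should one expect from these structures alone? The forecaster pictured the lone pair of N6 attacking O8 along the axis of the weak oxygen-oxygen bond. It reasoned that the chlorine would lower the nucleophilicity of N6. It also reasoned that a dioxirane with no alkyl groups should be a reactive oxidant, and from both points it guessed a figure for the barrier above the complex. The forecaster judged the step very exothermic and concluded that the transition state should come early. It reasoned that peroxide stretching should cost little, so O8-O7 should change before N6-O8. It expected one transition state and two stages: peroxide cleavage with nitrogen capture would come first, then release of formaldehyde.

The calculation takes over from here: here the level is B3LYP-D3(BJ)/def2-SVP in the gas phase, energies are told in electronic energy and a barrier is measured from the complex of the two partners, save where something else is named. By bond order is meant the Wiberg bond order in the IAO basis, by charge the IAO charge. Look at O8 and its three bonds: 23% into the stretch of the path in which the bonds change, the electronic energy at B3LYP-D3(BJ)/def2-SVP in the gas phase stands at 14.0 kcal/mol above the complex of the two partners; N6-O8 is 1.99 Å long (bond order 0.25), O8-O7 is 1.73 Å long (0.70), O8-C3 is 1.38 Å long (0.94).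

Where does the transition state lie? The transition state is reached at 45% of the stretch of the path in which the bonds change. The blind forecast that the transition state would be early holds: at the transition state the three forming and breaking bonds stand, on average, at 38% of their change in bond order; under 40% counts as early and over 60% as late, so it is early; the per cent of the stretch measures something else, the place on the way.

How high is the barrier? The calculation gives a 26.5 kcal/mol barrier above the complex of the two partners, in electronic energy at ωB97M-V/def2-TZVP//B3LYP-D3(BJ)/def2-SVP in the gas phase. Beside it stands a 17.9 kcal/mol barrier above the complex of the two partners, in electronic energy at B3LYP-D3(BJ)/def2-SVP in the gas phase. The blind forecast of 14.0 kcal/mol for the barrier in electronic energy above the complex of the two partners at B3LYP-D3(BJ)/def2-SVP in the gas phase lies 3.9 kcal/mol under the calculated value.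

Do the bonds change together or one after the other? Along the path O8-O7 changes before O8-C3. O8-O7 has made half of its change by 40% of the stretch of the path in which the bonds change, and O8-C3 has made half of its change by 68% of that stretch. For the pair O8-O7 and N6-O8, the blind forecast that O8-O7 would change before N6-O8 along the path stays open: the calculation does not settle it. The forecast that the path would run in two stages does not hold: along the path the bonds change in one stage.

Now O8 once again, with N6 and C3 beside it: 74% into the stretch of the path in which the bonds change, the electronic energy at B3LYP-D3(BJ)/def2-SVP in the gas phase stands at 1.3 kcal/mol below the complex of the two partners; N6-O8 is 1.43 Å long (bond order 1.03), O8-O7 is 2.23 Å long (0.11), O8-C3 is 1.69 Å long (0.44). The point at 74% of that stretch is not the path's end: its energy stands 34.1 kcal/mol above the minimum at the product end of the path. The step comes out with a reaction energy of -35.4 kcal/mol between the minima at the two ends of the path, in electronic energy at B3LYP-D3(BJ)/def2-SVP in the gas phase.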